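Let us start with what the drawing shows. The reactant `Cc1[cH:5][cH:6][c:8](C)[nH:1]1` is a five-membered ring holding one nitrogen, N1, which carries a hydrogen. Each of the two ring carbons next to N1 carries a methyl group, and C8 is one of them. The two remaining ring carbons, C5 and C6, are neighbours, and each bears one hydrogen. H5 is the hydrogen on C5. C6 is bonded to C8, and C8 to N1.

Now the product, `CC1=[C-:5][CH2:6][C+:8](C)[NH:1]1`. H5 has left C5 and sits on C6, which now holds two hydrogens. So C5-H5 breaks and C6-H5 forms: a hydrogen moves from one ring carbon to the carbon beside it. As drawn, C5 is left with a negative formal charge and with no hydrogen, while C8 takes a positive formal charge, still flanked by its methyl group and by N1. The ring stays closed and both methyl groups stay where they are.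

We need a convention before any energy goes on the board: barriers are counted from the minimum at the reactant end of the path; unless something else is named they are given in electronic energy, in the gas phase, at B3LYP-D3(BJ)/def2-SVP. The saddle point and the minima on both sides were optimised at B3LYP-D3(BJ)/def2-SVP, and the three further levels are single points on those structures.

What is open, then? How high does H5 have to be carried to get from C5 to C6? And by how much does the number differ when we leave the level of the geometries for each of the others?

We take the shifts one at a time, beginning with the same basis set. In the calculation, set against B3LYP-D3(BJ)/def2-SVP, B3LYP/def2-SVP//B3LYP-D3(BJ)/def2-SVP moves the barrier, counted from the minimum at the reactant end of the path, by 0.1 kcal/mol, which counts as about the same, both in electronic energy in the gas phase. Next in line, set against B3LYP-D3(BJ)/def2-SVP, M06-2X/def2-TZVP//B3LYP-D3(BJ)/def2-SVP lowers the barrier, counted from the minimum at the reactant end of the path, by 1.3 kcal/mol, both in electronic energy in the gas phase. For the remaining level, set against B3LYP-D3(BJ)/def2-SVP, ωB97M-V/def2-TZVP//B3LYP-D3(BJ)/def2-SVP lowers the barrier, counted from the minimum at the reactant end of the path, by 2.3 kcal/mol, both in electronic energy in the gas phase.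

That leaves the barriers themselves, which we write up in the same order of levels: keeping the structures of the saddle point and of the minima on both sides as B3LYP-D3(BJ)/def2-SVP gave them, the barrier in electronic energy above the minimum at the reactant end of the path in the gas phase is 84.8 kcal/mol at B3LYP-D3(BJ)/def2-SVP, 84.7 kcal/mol at B3LYP/def2-SVP, 83.5 kcal/mol at M06-2X/def2-TZVP and 82.6 kcal/mol at ωB97M-V/def2-TZVP.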